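Let us begin with what the forecaster could see, and what not. It saw the two reactants, `C[O:8][CH3:4]` and `NO[CH:6]=[CH2:3]`, the product `C[O:8][CH:6](ON)[CH2:3][CH3:4]`, and the list of bonds that change. It saw no number from any calculation.

What can you read off these drawings yourself? C4 is a methyl carbon on the ether oxygen O8. C3 is the methylene carbon of the double bond, and C6 is its neighbour, which bears the aminooxy group. In the product, C4-C3 is a new bond. O8-C6 is a new bond too. C4-O8 breaks. The four reacting atoms, C4, O8, C6 and C3, form a ring of four at the saddle point.

How did the reasoning go from there? The forecaster pictured a methyl group held between oxygen and carbon in a four-centred arrangement. It reasoned that the orbital overlap for leaving one atom while bonding to the other would be poor, so the barrier should be very high. The forecaster thought that the aminooxy group would polarise the double bond in the sense of the drawn regiochemistry, and that this should take something off the barrier. The breaking carbon-oxygen bond was expected to be stretched well past a normal length, and the forming carbon-oxygen bond was expected to be a little shorter than that. The forecaster argued that the energy release toward the product would pull the transition state toward balance. It judged that making and breaking would be about equally advanced, so the transition state should be central.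

Now to the calculation, geometry before energy. The saddle point shows C4-C3 at 2.40 Å and O8-C6 at 1.75 Å and C4-O8 at 1.98 Å at the transition state. To go from lengths to bonding you need a definition: the charges are IAO charges and the bond orders are of Wiberg's kind, in the IAO basis, at B3LYP-D3(BJ)/def2-SVP on the data set's geometries. On the methyl carbon's two contacts, the calculation gives a C4-C3 bond order of 0.46 at the transition state and a C4-O8 bond order of 0.46. The oxygen's new contact shows an O8-C6 bond order of 0.52. The former double bond keeps a C6-C3 bond order of 1.32. On the two bonds at oxygen: C4-O8 and O8-C6 are about equally far along at the transition state. Over all three: the three forming and breaking bonds have made 51% of their change in bond order on average at the transition state.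

How high does this saddle point stand? A convention comes before any answer: the level is B3LYP-D3/TZVP in the gas phase and the energies are given in electronic energy, unless something else is named; a barrier is counted from the separate reactants, each as the data set optimised it on its own. The saddle point and the energies, at B3LYP-D3/TZVP, come from the RGD1 data set, which assigned the saddle point to this reaction with a trained classifier and reports no path followed from it at a DFT level; ours, on the data set's geometries, are the bond orders and charges, at B3LYP-D3(BJ)/def2-SVP. The calculation gives a barrier in electronic energy at B3LYP-D3/TZVP in the gas phase (above the separate reactants, each as the data set optimised it on its own) that comes to 76.6 kcal/mol. For the two sides it gives a reaction energy of -29.7 kcal/mol in electronic energy at B3LYP-D3/TZVP in the gas phase (between the molecules of the two sides, each as the data set optimised it on its own). The way back has a 106.2 kcal/mol reverse barrier in electronic energy at B3LYP-D3/TZVP in the gas phase (above the product as the data set optimised it on its own).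

That leaves the verdicts, item by item. On the barrier: the blind forecast of 62.0 kcal/mol for the barrier in electronic energy at B3LYP-D3/TZVP in the gas phase (above the separate reactants, each as the data set optimised it on its own) lies 14.6 kcal/mol under the calculated value. On the forming carbon-oxygen bond: the blind forecast of 1.95 Å for O8-C6 at the transition state is 0.20 Å longer than the calculated value. On the breaking one: the forecast of 2.05 Å for C4-O8 is 0.07 Å longer than the calculated value and counts as a hit. On the look of the transition state: the blind forecast that the transition state would be central holds: the transition state is central.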